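Let us draw what we have on the board, the silyl case at the top: `[CH2:3]=[N+:8]=[N-:4].C[Si](C)(C)/[CH:2]=[CH:5]/C>>C[Si](C)(C)[C@@H:2]1[CH2:3][N:8]=[N:4][C@H:5]1C`. Below it goes the other reaction, `[CH2:3]=[N+:8]=[N-:4].C/[CH:2]=[CH:5]/C>>C[C@H:2]1[CH2:3][N:8]=[N:4][C@@H:5]1C`. Both start from diazomethane, `[CH2:3]=[N+:8]=[N-:4]`, whose carbon is C3 and whose terminal nitrogen is N4. The alkene carries a methyl group on C5 in both reactions. On C2 it carries a trimethylsilyl group in one member and a methyl group in the other, and that is the whole change. We join C3 to C2 and N4 to C5: these are the two bonds that form, and a ring of five atoms closes. The varied group sits directly on C2, an atom that gains a bond in this step.

What would we say with nothing but these drawings? The forecaster reasoned that diazomethane would push electron density into the alkene. It reasoned that the barrier would then depend mostly on how low the empty orbital of the alkene lay. The forecaster thought that a methyl group would push that orbital up. The forecaster argued that a trimethylsilyl group would pull that orbital down through the low-lying empty antibonding orbitals of its bonds to carbon. The forecaster judged that the size of that group should cost only a limited penalty, since only a bare methylene end would approach C2. The forecaster expected the trimethylsilyl member to have the lower barrier, and it guessed a size for the gap.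

The level is ωB97M-V/def2-TZVP//B3LYP-D3(BJ)/def2-SVP in the gas phase and the energies are given in electronic energy, unless something else is named; a barrier is counted from the separated molecules. The blind forecast that the trimethylsilyl member would have the lower barrier holds: the barrier in electronic energy above the separated molecules at ωB97M-V/def2-TZVP//B3LYP-D3(BJ)/def2-SVP in the gas phase for the methyl member, 19.0 kcal/mol, is higher than that for the trimethylsilyl member, 16.0 kcal/mol. In the calculation, the barrier in electronic energy above the separated molecules at ωB97M-V/def2-TZVP//B3LYP-D3(BJ)/def2-SVP in the gas phase of the trimethylsilyl member lies 3.0 kcal/mol below that of the methyl member. On the size of the gap, the blind forecast of 1.5 kcal/mol for the gap by which the trimethylsilyl member would lie below the other, both barriers taken in electronic energy above the separated molecules at ωB97M-V/def2-TZVP//B3LYP-D3(BJ)/def2-SVP in the gas phase, came out 1.5 kcal/mol too small, which counts as a hit.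

Now we look at each transition state. Bond orders are Wiberg bond orders in the IAO basis and charges are IAO charges, at B3LYP-D3(BJ)/def2-SVP. We ask about C3-C2, on the atom that carries the varied group, and then about N4-C5. The two members are about the same in the share of its change in bond order that C3-C2 has made, the share of its change in bond order that N4-C5 has made, the charge on C3 and the charge on N4, all at the transition state. C3-C2 and N4-C5 are about equally far along at the transition state of the trimethylsilyl member. For the position along the path, the transition state is early in both members.

Next comes the atom that carries the group. The charge on C2 at the transition state of the trimethylsilyl member, -0.44 e, is more negative than that at the transition state of the methyl member, -0.14 e. Across the double bond we find C5 with a charge of -0.13 e at the transition state of the trimethylsilyl member and C5 with a charge of -0.15 e at the transition state of the methyl member.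

At the end of the step, with the ring closed, the reaction energy in electronic energy between the separate, relaxed molecules of the two sides at ωB97M-V/def2-TZVP//B3LYP-D3(BJ)/def2-SVP in the gas phase for the methyl member, -38.8 kcal/mol, and that for the trimethylsilyl member, -39.3 kcal/mol, are about the same. We close with the barriers at the level that gave the geometries, where the barrier in electronic energy above the separated molecules at B3LYP-D3(BJ)/def2-SVP in the gas phase for the trimethylsilyl member, 12.0 kcal/mol, is lower than that for the methyl member, 15.4 kcal/mol.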